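The drawing comes first, and it fixes which groups sit on the reacting atoms: `C1[C@H](CC[C@H](C1)c1ccccc1)NC(c1[nH]c(=O)n(CC(C)C)c(=O)[c:7]1[O-:1])=O.[Br:2][CH2:8]C=C>>[C@H]1(c2ccccc2)CC[C@@H](NC(c2[nH]c(=O)n(CC(C)C)c([c:7]2[O:1][CH2:8]C=C)=O)=O)CC1.[Br-:2]`. In the substrate, O1 carries the formal negative charge and sits on C7, a ring carbon. One neighbour of C7 is a ring carbonyl carbon, and the other neighbour bears the amide group. In the allyl bromide, C8 is a methylene carbon that holds Br2, two hydrogens and the vinyl group.

The drawing shows a substitution of halide by an aryloxide. Two bonds have to change: O1-C8 forms and C8-Br2 breaks.

The drawing gives no geometry for the saddle point. How long are the two reacting bonds there? The computation returns O1-C8 at 2.06 Å and C8-Br2 at 2.48 Å at the transition state. Beside these stand C8-Br2 measuring 1.98 Å at the path's start and O1-C8 measuring 1.46 Å at the end of the path.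

Lengths are distances only, and a careful reader asks for a second measure: how much bond does each contact carry? Here GFN2-xTB provided charges and Wiberg bond orders. The same structure carries O1-C8 with a bond order of 0.26 at the saddle and C8-Br2 with a bond order of 0.49. Does C7-O1 take part as well, drawn single on both sides? The saddle point has C7-O1 with a bond order of 1.40.

Which partner gives charge to which? The substrate has given up charge at the transition state, and the allyl bromide has taken up charge at the saddle point.

One question remains, and it concerns the energy: how high is the step? For the answer, barriers count from the two partners' complex, in gas-phase electronic energy, save where noted. A neural network potential named OrbMol v2 supplied the structures and energies. The step comes with a barrier that comes to 14.7 kcal/mol. The path was traced from one starting conformer. The potential approximates ωB97M-V in def2-TZVPD.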